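`C[CH:2](O)[NH2:1].[H]/[N:9]=[N:4]\[H]>>[H]/[N:1]=[C:2](\C)O.[NH2:9][NH2:4]`

An amino alcohol carbon bearing a methyl group, a hydroxyl group and an amino group meets a diazene. Two bonds form, H2-N4 and H1-N9, and two bonds break, C2-H2 and N1-H1; the reacting atoms make a ring of six atoms at the transition state. Of the two diazene nitrogens and the carbon and nitrogen of the amino alcohol, whose charge changes most on the way to the transition state?

To name the molecules, partner A is `C[CH:2]([NH2:1])O`, which bears N1, C2, H2 and H1, and partner B is `[H]/[N:9]=[N:4]\[H]`, which bears N4 and N9. For N4 and N9 as for the atoms of partner A, where the path begins and where it ends, the molecules lie side by side in one complex.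

The IAO charges on the named atoms, at B3LYP-D3(BJ)/def2-SVP, in e, each at the reactant end of the path, at the transition state and at the product end: H2 0.11, 0.17, 0.23; C2 0.21, 0.26, 0.37; N1 -0.56, -0.50, -0.51; H1 0.24, 0.22, 0.22; N9 -0.23, -0.41, -0.47; N4 -0.22, -0.30, -0.46.

In the calculation, among the named atoms N9 has become more negative by 0.18 e on the way to the transition state, more than any other. N9 is the diazene nitrogen that receives H1, the hydrogen drawn on the amino group; its neighbour in the drawing is N4, the nitrogen that receives the hydrogen from carbon. Both hydrogens leave the amino alcohol, and partner A as a whole bears a net charge of +0.28 e at the transition state: it has given up that much negative charge to the other partner. Of the whole shift in charge on the named atoms about half lies before the transition state.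

Bond by bond, the Wiberg order (IAO basis, at B3LYP-D3(BJ)/def2-SVP) at the reactant end of the path, the transition state, the product end: H2-N4 0.00, 0.59, 0.93; H1-N9 0.01, 0.28, 0.90; C2-H2 0.92, 0.33, 0.00; N1-H1 0.92, 0.64, 0.03; C2-N1 1.04, 1.25, 1.83; N4-N9 2.04, 1.36, 1.04.

The synchronicity at the transition state is 0.77: it is counted only over the bonds that form or break (H2-N4, H1-N9, C2-H2 and N1-H1), not over those that only change their order, and 1 would mean that all of them have gone through the same share of their change in bond order.

N9 is the end of two changing bonds, the new bond H1-N9 to hydrogen and the nitrogen-nitrogen bond of the diazene, drawn double on the left of the arrow and single in the hydrazine on the right. Reactant end of the path, transition state, product end: in that order, the sum of the Wiberg orders of the changing bonds that end at one atom: N9 (H1-N9 and N4-N9): 2.05, 1.64, 1.94, the transition state's the lowest of the three.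

For the passage of H2 and H1 across the ring the computed result is a barrier in electronic energy above the separated molecules at ωB97M-V/def2-TZVP//B3LYP-D3(BJ)/def2-SVP in the gas phase that comes to 34.2 kcal/mol.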